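Where does the travelling hydrogen stand at the top of the climb in this step: closer to the carbon it leaves or to the carbon it joins? The step as drawn is `C/[C:8]([CH3:2])=[CH:4]/[CH-:10][N+:6]#[C:9]C1OCCO1>>C[C:8](=[CH2:2])/[CH:4]=[CH:10]\[N:6]=[CH:9]\C1OCCO1`. The step drawn here, read from left to right, is a [1,6] shift of hydrogen from a methyl group, cis to the dipole on the far carbon of the vinyl group, to the nitrile carbon of a C-vinyl nitrile ylide, giving a 2-azatriene.

Start with the left side of the drawing. C8 carries two methyl groups, one of them C2 with H2 on it, and a double bond to C4. C4 is joined to C10, which holds the formal negative charge. C10 is bonded to N6, which holds the formal positive charge, and N6 is triple-bonded to C9. C9 carries a ring. The ring has five atoms, two of them oxygen, and it comes through the step unchanged as drawn.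

Now compare the right side. H2-C9 forms and H2-C2 breaks. C2-C8 rises to a double bond, C4-C10 rises to a double bond, C8-C4 drops to a single bond, and N6-C9 drops to a double bond. So one hydrogen has to cross from one end of the chain to the other while the double bonds shift along that chain. How long are the two bonds to H2 at the top of the path, and what happens to the carbons in between?

The baseline comes from the two ends: the starting bond is H2-C2 measuring 1.10 Å at the reactant end of the path, and the finished one is H2-C9 measuring 1.11 Å at the product end of the path. H2-C2 at the transition state, 1.32 Å, is shorter than H2-C9, 1.39 Å.

Distance is one measure; bond order is another. By bond order is meant the Wiberg bond order in the IAO basis, by charge the IAO charge, at B3LYP-D3(BJ)/def2-SVP. Which of the two bonds to H2 has come further? H2-C2 has covered 46% of the way to its product bond order at the transition state, and H2-C9 has covered 45% of the way to its product bond order. At the transition state, H2-C2 and H2-C9 are about equally far along. The calculation assigns the pair a synchronicity of 0.99 at the transition state.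

What about the chain between C2 and N6? The same structure has C2-C8 with a bond order of 1.25 at the transition state, C4-C10 with a bond order of 1.30 and C8-C4 with a bond order of 1.51. The bond to nitrogen stands as C10-N6 with a bond order of 1.43.

Does H2 carry charge across with it? The computed values are a charge of 0.14 e on H2 at the reactant end of the path and a charge of 0.14 e on H2 at the transition state.

Where between the two ends does the saddle point lie? On average the two forming and breaking bonds stand at 45% of their change in bond order. The transition state is central, and the path runs in one stage.

That leaves the practical question of how high the climb is. Here, unless something else is named, barriers are counted from the minimum at the reactant end of the path and given in electronic energy with zero-point energy, in the gas phase, at ωB97M-V/def2-TZVP//B3LYP-D3(BJ)/def2-SVP. For this hydrogen shift the calculation gives a barrier of 12.0 kcal/mol above the minimum at the reactant end of the path, in electronic energy with zero-point energy at ωB97M-V/def2-TZVP//B3LYP-D3(BJ)/def2-SVP in the gas phase. And where does the step end? The two ends of the path are separated by a reaction energy of -21.1 kcal/mol between the minima at the two ends of the path, in electronic energy with zero-point energy at ωB97M-V/def2-TZVP//B3LYP-D3(BJ)/def2-SVP in the gas phase.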